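The case opens with the groups on the reacting atoms, all of which can be read from the drawing: `[CH:3]#[N+:7][NH-:4].C/[CH:1]=[CH:6]\C1CCC1>>C[C@H:1]1[CH:3]=[N:7][NH:4][C@H:6]1C1CCC1`. In `[CH:3]#[N+:7][NH-:4]`, the carbon C3 carries one hydrogen and a triple bond to N7, which bears the formal positive charge. N7 is joined to N4, which carries one hydrogen and the formal negative charge. In `C/[CH:1]=[CH:6]\C1CCC1`, C1 and C6 share the double bond; C1 bears a methyl group and C6 a cyclobutyl group. Each reacting atom of the alkene thus carries one carbon substituent, whereas the terminal atoms C3 and N4 carry only hydrogen.

As drawn, from left to right, this step is a 1,3-dipolar cycloaddition of a nitrile imine to an alkene.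

Two bonds form, C3-C1 and N4-C6. In `C[C@H:1]1[CH:3]=[N:7][NH:4][C@H:6]1C1CCC1`, the atoms C1, C3, N7, N4 and C6 make up a ring of five atoms, and the formal charges are gone. C1-C6 drops to a single bond. The product is drawn with a double bond between C3 and N7.

The drawing settles the connectivity and leaves every energy open. How high is the saddle point between these structures? What happens to that number when the level of theory is varied on one set of geometries? What happens when a continuum medium is added? And where does the step end?

For the discussion of these questions, unless something else is named, an energy here is an electronic energy at ωB97M-V/def2-TZVP on geometries from B3LYP-D3(BJ)/def2-SVP in the gas phase and a barrier is counted from the separated molecules. This saddle point carries an 8.8 kcal/mol barrier at ωB97M-V/def2-TZVP//B3LYP-D3(BJ)/def2-SVP in the gas phase, in electronic energy, above the separated molecules.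

Turning to the level of theory, one set of structures, the saddle point and the minima on both sides as optimised at B3LYP-D3(BJ)/def2-SVP, gives a barrier in electronic energy above the separated molecules in the gas phase of 5.2 kcal/mol at B3LYP-D3(BJ)/def2-SVP, 6.6 kcal/mol at M06-2X/6-31G(d), 6.8 kcal/mol at PBE0-D3(BJ)/def2-TZVP and 8.8 kcal/mol at ωB97M-V/def2-TZVP. How far does each of the other two levels stand from the level of the geometries?

Set against B3LYP-D3(BJ)/def2-SVP, M06-2X/6-31G(d)//B3LYP-D3(BJ)/def2-SVP raises the barrier, counted from the separated molecules, by 1.4 kcal/mol; both barriers are in electronic energy in the gas phase. For the remaining level, set against B3LYP-D3(BJ)/def2-SVP, PBE0-D3(BJ)/def2-TZVP//B3LYP-D3(BJ)/def2-SVP raises the barrier, counted from the separated molecules, by 1.6 kcal/mol; both barriers are in electronic energy in the gas phase.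

The solvent shifts come from the level of the geometries, with two continuum models for each of two solvents. The polar solvent of the pair appears in both treatments: the barrier, counted from the separated molecules, rises by 2.5 kcal/mol on the way from the gas phase into a conductor-like polarizable continuum model of acetonitrile, at B3LYP-D3(BJ)/def2-SVP, in electronic energy; the barrier, counted from the separated molecules, rises by 1.7 kcal/mol on the way from the gas phase into the SMD (solvation model based on density) continuum model of acetonitrile, at B3LYP-D3(BJ)/def2-SVP, in electronic energy.

The second solvent appears in the same two treatments: the barrier, counted from the separated molecules, rises by 1.4 kcal/mol on the way from the gas phase into a conductor-like polarizable continuum model of toluene, at B3LYP-D3(BJ)/def2-SVP, in electronic energy; the barrier, counted from the separated molecules, moves by 0.8 kcal/mol on the way from the gas phase into the SMD (solvation model based on density) continuum model of toluene, at B3LYP-D3(BJ)/def2-SVP, in electronic energy: the two values count as about the same.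

What remains is the end of the path, at the ring drawn above.

The step has a -56.0 kcal/mol reaction energy at B3LYP-D3(BJ)/def2-SVP in the gas phase, in electronic energy, between the minima at the two ends of the path.

The path ends with a -63.4 kcal/mol reaction energy at ωB97M-V/def2-TZVP//B3LYP-D3(BJ)/def2-SVP in the gas phase, in electronic energy, between the minima at the two ends of the path.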